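`C[c:3]1[n:4]o[c:9](N)[c:8]1C`

The bonds to be made and broken lie among the labelled atoms C3, N4, C8 and C9 in `C[c:3]1[n:4]o[c:9](N)[c:8]1C>>C[C:3]1=[C:8](C)[C@@:9]2(N)O[N:4]12`. The bonds that change in this step: a carbon-nitrogen bond forms, an aromatic carbon-carbon bond becomes a double bond, an aromatic carbon-carbon bond becomes a single bond, an aromatic carbon-nitrogen bond becomes a single bond, an aromatic carbon-oxygen bond becomes a single bond and an aromatic nitrogen-oxygen bond becomes a single bond; the members of its class, steps that start from one molecule, drawn from two public data sets and recomputed here, share this pattern. For the class it counts which bonds change and which of them share an atom, nothing else in the molecule; no member has more than 10 non-hydrogen atoms. The reactant `C[c:3]1[n:4]o[c:9](N)[c:8]1C` is an isoxazole: a five-membered aromatic ring in which the oxygen atom is bonded to both N4 and C9, while C3 and C8 complete the path from N4 to C9. C3 and C8 each carry a methyl group, and C9 carries an amino group. N4 carries no substituent; its two neighbours are C3 and the oxygen atom. C9 and N4 stand across the ring from each other, with the oxygen atom between them, and the new bond of the step joins these two atoms: C9-N4 forms. As drawn, no bond breaks. C9-C8 and C3-N4 each drop to a single bond, and C3-C8 rises to a double bond. The product `C[C:3]1=[C:8](C)[C@@:9]2(N)O[N:4]12` is bicyclic: a four-membered ring of N4, C3, C8 and C9 and a three-membered ring of N4, C9 and the oxygen atom share the new bond. C9 is now a stereocentre with four single bonds, to the amino group, C8, N4 and the oxygen atom, and N4 bears the oxygen atom, C3 and C9. On geometries from B3LYP-D3(BJ)/def2-SVP throughout: electronic energies in the gas phase, with barriers from the minimum at the reactant end of the path. 79.3 kcal/mol at B3LYP-D3(BJ)/def2-SVP, 76.2 kcal/mol at ωB97M-V/def2-TZVP: this step's barrier moves by -3.1 kcal/mol between the two. In its class, 33 steps computed alike, the same change comes to -3.3 kcal/mol in the median and to between -4.0 kcal/mol and -2.8 kcal/mol in eight of ten: this step lies inside that span. The barrier at ωB97M-V/def2-TZVP of a next step computed alike is estimated by its barrier at B3LYP-D3(BJ)/def2-SVP with the class's median added, give or take 0.7 kcal/mol: it held in eight of ten or more of these steps. Left as it stands, this step's 79.3 kcal/mol at B3LYP-D3(BJ)/def2-SVP lies 3.1 kcal/mol from its barrier at ωB97M-V/def2-TZVP; once the median is added the distance is 0.2 kcal/mol (the sum: 76.0 kcal/mol): within the allowance. This step is one of the 33 steps counted.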